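A: The problem as set: take the step `O[C@H]1CO[CH:3]=[N:5]C1>>O[C@H]1C[O+]=[C-:3][NH:5]C1`. How high is the barrier above the reactant, and where between reactant and product does the transition state lie?

The saddle point and the energies at B97-D3/def2-mSVP are those of the data set of Grambow, Pattanaik and Green: electronic energies in the gas phase, each side as the set optimised it. The set checked that the motion of the imaginary mode fits the bonds that change and reports no path followed down from the saddle point. Bond orders (Wiberg, IAO basis) and IAO charges are ours, at B3LYP-D3(BJ)/def2-SVP on the set's geometries, as is any energy named at that level.

B: What do the drawn structures say?

A: The reactant is a six-membered ring in which C3 sits between the ring oxygen and N5 and carries H3. In the product the former H3 stands on N5, and C3 has no hydrogen. So C3-H3 breaks and N5-H3 forms, and C3, N5 and H3 make a ring of three atoms at the transition state.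

B: And what would one expect from that alone?

A: The forecaster pictured the product as a carbene-like carbon supported by its two neighbouring heteroatoms. The forecaster reasoned that H3 has to bridge C3 and N5 in a tight triangle with poor overlap, so the shift should be costly. It reasoned that the ring oxygen would help only a little. The forecaster thought that the product should lie high, so C3-H3 should be long and N5-H3 fairly short at the saddle point, with both expected to be clearly partial.

B: Then the energies.

A: The calculation finds a barrier above the reactant that comes to 74.9 kcal/mol. The blind forecast of 74.0 kcal/mol for the barrier was 0.9 kcal/mol too low, which counts as a hit. The two sides are separated by a 30.7 kcal/mol reaction energy. For the back reaction there is a reverse barrier of 44.2 kcal/mol above the product.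

B: How is H3 placed in the triangle?

A: The optimised saddle point has N5-H3 at 1.26 Å and C3-H3 at 1.29 Å at the transition state. On the new bond: the forecast of 1.32 Å for N5-H3 was 0.06 Å too long, which counts as a hit. The forecast of 1.42 Å for C3-H3 was 0.13 Å too long, which counts as a hit.

B: Lengths alone do not give a position. What of the bond orders?

A: In shares of the change, N5-H3 has made 45% of its change in bond order, and C3-H3 has made 49% of its change in bond order. At the transition state, C3-H3 and N5-H3 are about equally far along. The saddle point is central.

The answer: a barrier of 74.9 kcal/mol above the reactant at B97-D3/def2-mSVP; a central transition state.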